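Which bonds can form when this chlorinated diene meets this aldehyde, and how high is the barrier on each path?

Let us begin with the drawings. The diene `Cl[C:9]1=[CH:1][CH:5]=[CH:6]C1` carries a chlorine atom on its end carbon C9, and its other end, C6, bears a hydrogen atom. C9 and C6 are both joined to the methylene carbon of the ring. The aldehyde `COC(=O)C[CH:2]=[O:3]` has its carbonyl carbon C2 bonded to O3 and to a methylene group, and that methylene group leads on to the ester group.

Now the fork. Either end of the diene can take C2. In the meta pairing, C6-C2 forms and C9-O3 forms, as drawn here for the exo case: `Cl[C:9]1=[CH:1][CH:5]=[CH:6]C1.COC(=O)C[CH:2]=[O:3]>>COC(=O)C[C@@H:2]1[C@@H:6]2C[C@@:9](Cl)([CH:1]=[CH:5]2)[O:3]1`. In the ortho pairing, C9-C2 forms and C6-O3 forms. In both pairings C1-C5 rises to a double bond, and C9-C1, C5-C6 and C2-O3 drop to single bonds. The reacting atoms form a ring of six atoms at the transition state. Each pairing comes as an exo and an endo path. That gives four paths: exo meta, endo meta, exo ortho and endo ortho.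

What could one say before any calculation? The forecaster reasoned that the lone pairs of chlorine would make C6 the most nucleophilic carbon of the diene and leave C9 a poor nucleophile. The forecaster expected that C6 would pair with the electrophilic carbon C2, and that the meta paths would lie below the ortho paths. It thought that the meta products would also gain from chlorine and oxygen sharing C9. It reasoned that the chain on C2 would find more room in the endo arrangement, so endo should lie below exo within each pairing. The forecaster judged that the gap between the pairings would be larger than the gap between endo and exo.

For the energies, the level is ωB97M-V/def2-TZVP//B3LYP-D3(BJ)/def2-SVP in the gas phase, the energies are given in electronic energy and a barrier is counted from the separated molecules, unless something else is named. On the order of the four paths, the blind forecast that the barriers would rise in the order the endo meta path, the exo meta path, the endo ortho path and the exo ortho path does not hold: in rising order of the barrier in electronic energy above the separated molecules at ωB97M-V/def2-TZVP//B3LYP-D3(BJ)/def2-SVP in the gas phase: the endo meta path, 17.0 kcal/mol, and the endo ortho path, 17.2 kcal/mol, about the same; the exo meta path, 19.5 kcal/mol; the exo ortho path, 20.8 kcal/mol.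

Next come the saddle points themselves. Throughout, by bond order is meant the Wiberg bond order in the IAO basis, by charge the IAO charge, at B3LYP-D3(BJ)/def2-SVP. The transition state is central in all four paths. The meta pairing shows 1.93 Å for C6-C2 and 2.14 Å for C9-O3 at the transition state of the exo meta path. At the transition state of the exo meta path, C9-O3 is less advanced than C6-C2. Its endo counterpart shows 1.92 Å for C6-C2 and 2.12 Å for C9-O3 at the transition state of the endo meta path, and at the transition state of the endo meta path, C9-O3 is less advanced than C6-C2. The ortho pairing shows 2.01 Å for C9-C2 and 2.03 Å for C6-O3 at the transition state of the exo ortho path, and its endo counterpart shows 1.98 Å for C9-C2 and 2.04 Å for C6-O3 at the transition state of the endo ortho path.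

Now look at the charges on the two diene ends. The endo meta path has C6 with a charge of -0.14 e at the transition state of the endo meta path and C9 with a charge of 0.11 e. The endo ortho path has C9 with a charge of -0.02 e at the transition state of the endo ortho path and C6 with a charge of 0.01 e.

The level of the geometries offers a second reading of these two paths, with a barrier of 13.1 kcal/mol in electronic energy above the separated molecules at B3LYP-D3(BJ)/def2-SVP in the gas phase on the endo meta path. Beside it stands a barrier of 12.5 kcal/mol in electronic energy above the separated molecules at B3LYP-D3(BJ)/def2-SVP in the gas phase on the endo ortho path. The products come next, and the endo meta side has a reaction energy on the endo meta path of -15.4 kcal/mol in electronic energy between the separate, relaxed molecules of the two sides at ωB97M-V/def2-TZVP//B3LYP-D3(BJ)/def2-SVP in the gas phase. The endo ortho side has a reaction energy on the endo ortho path of -14.3 kcal/mol in electronic energy between the separate, relaxed molecules of the two sides at ωB97M-V/def2-TZVP//B3LYP-D3(BJ)/def2-SVP in the gas phase.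

Finally, set the paths side by side. Within the meta pair, the barrier in electronic energy above the separated molecules at ωB97M-V/def2-TZVP//B3LYP-D3(BJ)/def2-SVP in the gas phase of the endo meta path lies 2.5 kcal/mol below that of the exo meta path. Across the pairings, the barrier in electronic energy above the separated molecules at ωB97M-V/def2-TZVP//B3LYP-D3(BJ)/def2-SVP in the gas phase of the exo ortho path lies 3.8 kcal/mol above that of the endo meta path. The series covers a range of 3.8 kcal/mol between the lowest and the highest value of the barrier in electronic energy above the separated molecules at ωB97M-V/def2-TZVP//B3LYP-D3(BJ)/def2-SVP in the gas phase in the series. For the two endo paths, the barrier in electronic energy above the separated molecules at ωB97M-V/def2-TZVP//B3LYP-D3(BJ)/def2-SVP in the gas phase of the endo ortho path and that of the endo meta path lie 0.2 kcal/mol apart, which counts as about the same. The endo meta path and the endo ortho path lie too close to name a winner.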